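`COC(=O)C[N:7]=[N+:9]=[N-:5].C[C:4]([N+](=O)[O-])=[CH2:1]>>COC(=O)C[N:7]1[N:9]=[N:5][CH2:1][C@@:4]1(C)[N+](=O)[O-]`

`COC(=O)C[N:7]=[N+:9]=[N-:5].C[C:4](C)=[CH2:1]>>COC(=O)C[N:7]1[N:9]=[N:5][CH2:1][C:4]1(C)C`

Read from left to right, both reactions drawn here are of one class: each is a 1,3-dipolar cycloaddition of an azide to an alkene.

The nitro member and the methyl member differ in one group: C4 of the alkene bears a nitro group in the nitro member and a methyl group in the methyl member. The azide is the same molecule in each, methyl azidoacetate, an ester whose methylene carbon holds a chain of three nitrogen atoms, N7, N9 and N5, with N7 bonded to that carbon. The alkene of the nitro member is a propene with the nitro group on its central carbon, and that of the methyl member is isobutene. In each, C1 is an unsubstituted methylene end, and C4 also bears a methyl group common to both members. The bond changes are the same in both reactions: N7-C4 forms, N5-C1 forms, C4-C1 drops to a single bond and N7-N9 drops to a single bond. The drawing shows no bond breaking outright. The varied group stands directly on C4, an atom that gains a bond. Each product is a ring of five atoms, N7, N9, N5, C1 and C4, with a double bond between N9 and N5 and the ester chain on N7. In the nitro member's product, C4 is a stereocentre bearing the nitro and methyl groups; in the methyl member's product, it bears two methyl groups.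

A gap is called only where it is larger than 1.0 kcal/mol; all barriers here are electronic energies in the gas phase; both levels use one set of geometries, optimised at B3LYP-D3(BJ)/def2-SVP; a barrier means, for both members, the height above the separated molecules.

At B3LYP-D3(BJ)/def2-SVP one finds a barrier of 9.6 kcal/mol for the nitro member and of 13.4 kcal/mol for the methyl member: the nitro member has the lower barrier, by 3.8 kcal/mol.

For the nitro member the barrier at B3LYP-D3(BJ)/def2-TZVP is 15.6 kcal/mol, for the methyl member it is 17.9 kcal/mol: the nitro member has the lower barrier, by 2.3 kcal/mol.

With the change of level the nitro member's barrier moves by +6.0 kcal/mol and the methyl member's by +4.5 kcal/mol; the gap, the methyl member's barrier less the nitro member's, goes from +3.8 kcal/mol to +2.3 kcal/mol: a move of 1.5 kcal/mol.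

Over 648 counted pairs, made of 640 reactions of this class, 4.1 kcal/mol is the median size of a barrier's move and 0.5 kcal/mol that of a gap's; eight of ten gaps move by 1.0 kcal/mol or less; the order that is called at B3LYP-D3(BJ)/def2-SVP, in 382 pairs, stands at B3LYP-D3(BJ)/def2-TZVP in 316, is turned round in none and is too close to call in 66; this pair is among those counted.

Turning to a further pair of the class, the estimate of the gap at B3LYP-D3(BJ)/def2-TZVP is the gap at B3LYP-D3(BJ)/def2-SVP, to within 1.0 kcal/mol in eight cases of ten; a barrier by itself moves by 4.1 kcal/mol in the median, at least twice as far as a gap (0.5 kcal/mol); what is counted is what the change of level does to a pair's gap, not the error of either level.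

Worked on this pair: a move of 1.5 kcal/mol, beyond the allowance of 1.0 kcal/mol; the order of the two holds, with the nitro member the lower at B3LYP-D3(BJ)/def2-SVP as at B3LYP-D3(BJ)/def2-TZVP.

How often such an estimate holds was counted on some computed cases of the class; for further cases it may hold less often.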